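`Fc1ccc(C(c2ccc(F)cc2)[S@H+:8][SiH2-:3])cc1>>Fc1ccc(C(c2ccc(F)cc2)[S:8][SiH3:3])cc1`

`CCC(CC)[S@@H+:8][SiH2-:3]>>CCC(CC)[S:8][SiH3:3]`

As drawn, from left to right, either reaction is a shift of a hydrogen from sulfur to silicon in the Lewis adduct of a silylene with a single thiol molecule, the second half of the insertion into the S-H bond, computed in the gas phase.

What stays the same in both: a carbon carrying one hydrogen is bonded to S8, and S8 carries H8 and is bonded to Si3, which has two hydrogens of its own. As drawn, S8 has a formal plus charge and Si3 a formal minus charge, so each reactant is neutral overall. H8 is the atom that moves across: S8-H8 breaks and Si3-H8 forms, in one drawn step. S8 and Si3 stay joined on both sides of the arrow, and the carbon-sulfur bond is untouched in the drawing.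

Now the one thing that is swapped. In the 4-fluorophenyl member, the carbon on S8 holds two 4-fluorophenyl rings, each with its fluorine on the ring position opposite the point of attachment. In the ethyl member, that same carbon holds two ethyl groups. Neither pair sits on S8, Si3 or H8. The atom next to S8 is the carbon that holds them, so each group is attached two bonds away from S8.

On the right of the arrow, the formal charges are gone. The product of the 4-fluorophenyl member has S8 bonded to the carbon with the two rings and to Si3, and Si3 now has three hydrogens, the former H8 among them. The product of the ethyl member has the same sulfur and silicon end on the carbon with the two ethyl groups.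

All barriers here are electronic energies in the gas phase; one set of geometries, from B3LYP-D3(BJ)/def2-SVP, serves both levels; no lower barrier is named where the two lie within 1.0 kcal/mol; the zero of both barriers is the reactant at its lowest located minimum.

At B3LYP-D3(BJ)/def2-SVP, the 4-fluorophenyl member has a barrier of 14.6 kcal/mol and the ethyl member one of 16.3 kcal/mol: the 4-fluorophenyl member has the lower barrier, by 1.7 kcal/mol.

The 4-fluorophenyl member's barrier stands at 18.3 kcal/mol and the ethyl member's at 20.0 kcal/mol at ωB97M-V/def2-TZVP: the 4-fluorophenyl member has the lower barrier, by 1.7 kcal/mol.

Between B3LYP-D3(BJ)/def2-SVP and ωB97M-V/def2-TZVP the two barriers move by +3.7 kcal/mol (the 4-fluorophenyl member) and +3.7 kcal/mol (the ethyl member); the gap, the ethyl member's barrier less the 4-fluorophenyl member's, stays at +1.7 kcal/mol: unchanged to the tenth.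

Across 123 counted pairs of 117 reactions in this class, a single barrier moves by a median of 3.8 kcal/mol, the gap of a pair by a median of 0.5 kcal/mol, signs left aside; eight of ten gaps stay within 0.9 kcal/mol; the order that is called at B3LYP-D3(BJ)/def2-SVP, in 50 pairs, stands at ωB97M-V/def2-TZVP in 42, is turned round in none and is too close to call in 8; this pair is one of those counted.

With a further pair of the class in view, what the gap is at B3LYP-D3(BJ)/def2-SVP serves as the estimate at ωB97M-V/def2-TZVP, and eight of ten stay within 0.9 kcal/mol of that; the barriers themselves move at least twice as far: 3.8 kcal/mol in the median against 0.5 kcal/mol; these numbers are on the change of level alone, not on how true either level is.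

This pair's gap moves by 0.0 kcal/mol, within the allowance of 0.9 kcal/mol; the order of the two holds, with the 4-fluorophenyl member the lower at B3LYP-D3(BJ)/def2-SVP as at ωB97M-V/def2-TZVP.

How often such an estimate holds was counted on some computed cases of the class; for further cases it may hold less often.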